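How far along its path does the saddle point of this step lie, and where does that stand among steps of its kind?

Start with the bonds, by their labels: in this reaction, `O=[C:4]1[CH:5]=[C:2](C2OCCO2)[C@@H:6]1Cl>>O=[C:4]=[CH:5]/[C:2](C1OCCO1)=[CH:6]\Cl`, C4-C6, C4-C5, C2-C6 and C5-C2 are the four that change. The step drawn here, read from left to right, is an electrocyclic ring opening of a cyclobutenone to a vinylketene.

Let us go through the drawing slowly. On the left stands a cyclobutenone. Its ring has four members, all carbon, and it holds one ketone carbonyl and one carbon-carbon double bond. Walk round that ring with the labels: C4 is the carbonyl carbon, C5 carries a hydrogen and is doubly bonded to C2, C2 is singly bonded to C6, and C6 is singly bonded to C4. On the right stands the vinylketene, an open chain of the same four carbons. They run in the order C4, C5, C2, C6, and C4 sits between two double bonds, one to its oxygen and one to C5.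

Now the changes, one at a time. C4-C6 breaks, and this opens the ring. The other three bonds stay in place and change their order. C4-C5 rises to a double bond. C2-C6 rises to a double bond. C5-C2 drops to a single bond. Read along the chain, the double bond drawn between C5 and C2 gives way to double bonds on each side of it.

Next, what sits on these four carbons. C6 bears a chlorine and a hydrogen, and it is the one stereocentre of the reactant as drawn. In the product the chlorine is still on C6, which is now a vinylic carbon. C5 bears its hydrogen on both sides of the arrow, and C4 bears its oxygen. C2 bears the substituent of this step and has no hydrogen. That substituent is a saturated ring of five members, three carbons and two oxygens, a cyclic acetal. It is joined to C2 through the carbon that stands between its two oxygens, and that carbon carries one hydrogen. So the chlorine sits on C6, the acetal sits on the adjacent C2, and both come through the step intact.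

At B3LYP-D3(BJ)/def2-SVP in the gas phase: electronic energies, counted from the minimum at the reactant end of the path; a bond's progress is the share made of its change in Wiberg bond order between the path's two ends. 31.9 kcal/mol is the barrier, -8.3 kcal/mol the reaction energy. At the saddle point C4-C6 measures 2.15 Å (bond order 0.40). There the breaking bond has come 59% of its way; in its class, 632 steps computed alike, the median is 59% and eight of ten lie between 56% and 63%: this step lies inside that span. Up to a reaction energy of -1.5 kcal/mol, their median, these steps make up the half with the lower reaction energies, with saddle points at a median of 58%; the other half at 60%: in this class the bonds have come less far at the saddle points of the steps with the lower reaction energies; this step is of the half with the lower reaction energies. Three classes, computed alike and ordered by their median reaction energies, each with that median and, behind it, the median of how far the bonds have come at its saddle points: 196 steps of the kind a retro-Diels-Alder loss of dinitrogen from the bicyclic adduct of an azine and an alkene: -35.2 kcal/mol, 39%; 299 steps of the kind a 1,3-dipolar cycloaddition of a sulfine (a thiocarbonyl oxide) to an alkene: -30.6 kcal/mol, 37%; this step's own class, 632 steps: -1.5 kcal/mol, 59%. At the more reliable ωB97M-V/def2-TZVP the median reaction energy for the 1,3-dipolar cycloaddition of a sulfine to an alkene would be about -27 kcal/mol in place of -30.6 kcal/mol.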